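Look at `C[C@@H:4](O[Si](C)(C)C)[C:7](=O)[N:3]=[N+:6]=[N-:1]` and start with the carbonyl carbon, C7. It carries a doubly bonded oxygen and the azide chain, with N3 as the nitrogen on C7, then N6, then N1 at the far end. Its other neighbour is C4, and C4 holds a hydrogen, a methyl group and a trimethylsilyloxy group.

Now put the products beside it: `C[C@H:4]([N:3]=[C:7]=O)O[Si](C)(C)C` and `[N:6]#[N:1]`. Which bonds have to change? C4-C7 breaks and C4-N3 forms, so C4 and its three groups end up on nitrogen and are no longer on carbon. N3-N6 breaks, N6-N1 rises to a triple bond, and N6 and N1 leave as dinitrogen. C7-N3 rises to a double bond, and C7 keeps its oxygen, which gives the isocyanate group.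

All of this belongs to one step. The calculation located its saddle point and the minima on both sides at B3LYP-D3(BJ)/def2-SVP. Every other level here is a single point on those structures.

What is open? How high is the barrier at each level? What does a change of level do to it? And what is the reaction energy at each level? You need one convention before any energy. What follows is electronic energy at B3LYP-D3(BJ)/def2-SVP in the gas phase wherever nothing else is named, with each barrier counted from the reactant at its lowest located minimum.

Take the two other levels in turn, and begin with the shifts. What does the first one do? In the calculation, going from B3LYP-D3(BJ)/def2-SVP to ωB97X-D/6-311+G(d,p)//B3LYP-D3(BJ)/def2-SVP, in electronic energy in the gas phase, lowers the barrier, counted from the reactant at its lowest located minimum, by 2.9 kcal/mol. And the second? On the same saddle point, going from B3LYP-D3(BJ)/def2-SVP to ωB97X-D/def2-TZVP//B3LYP-D3(BJ)/def2-SVP, in electronic energy in the gas phase, lowers the barrier, counted from the reactant at its lowest located minimum, by 1.7 kcal/mol.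

Now you can ask for the barriers themselves. How high is the climb from the reactant in each case? Computed for this step, keeping the structures of the saddle point and of the minima on both sides as B3LYP-D3(BJ)/def2-SVP gave them, the barrier in electronic energy above the reactant at its lowest located minimum in the gas phase is 32.9 kcal/mol at B3LYP-D3(BJ)/def2-SVP, 29.9 kcal/mol at ωB97X-D/6-311+G(d,p) and 31.2 kcal/mol at ωB97X-D/def2-TZVP.

Now the reaction energies, with the levels in the same order. The calculation arrives at a -48.5 kcal/mol reaction energy in electronic energy between the separate, relaxed molecules of the two sides at B3LYP-D3(BJ)/def2-SVP in the gas phase. Next comes a -56.5 kcal/mol reaction energy in electronic energy between the separate, relaxed molecules of the two sides at ωB97X-D/6-311+G(d,p)//B3LYP-D3(BJ)/def2-SVP in the gas phase. Then there is a -56.3 kcal/mol reaction energy in electronic energy between the separate, relaxed molecules of the two sides at ωB97X-D/def2-TZVP//B3LYP-D3(BJ)/def2-SVP in the gas phase.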